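Two bonds have to form in `O=[C:7]=[C:2](F)F.C1CC1[C:6]#[CH:9]>>O=[C:7]1[C:2](F)(F)[CH:9]=[C:6]1C1CC1`: C2-C9 and C7-C6. I find no bond that has to break outright. C2-C7 drops to a single bond, and C6-C9 drops to a double bond.

As drawn, from left to right, this step is a [2+2] cycloaddition of a ketene with an alkyne to a cyclobutenone.

I place the groups. C2 carries both fluorines. C7 carries the oxygen. C6 carries the three-membered ring, and C9 carries the hydrogen. The product is drawn with a four-membered ring.

Now I need the saddle point between these two sides. It was optimised at B3LYP-D3(BJ)/def2-SVP, along with the minima on both sides. Every other level is a single point on those structures. Three questions stand open. How high is the barrier at each level? How far does the number differ from level to level? What does the whole step come to?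

Unless something else is named, an energy here is an electronic energy at B3LYP-D3(BJ)/def2-SVP in the gas phase and a barrier is counted from the separated molecules. I start with the geometry's own level, where the calculation finds a barrier that comes to 4.1 kcal/mol above the separated molecules, in electronic energy at B3LYP-D3(BJ)/def2-SVP in the gas phase.

Now I keep the structures and change the level. My first single point yields a barrier that comes to 7.0 kcal/mol above the separated molecules, in electronic energy at M06-2X/6-311+G(d,p)//B3LYP-D3(BJ)/def2-SVP in the gas phase. I switch to the other basis set and get a barrier that comes to 8.4 kcal/mol above the separated molecules, in electronic energy at M06-2X/def2-TZVP//B3LYP-D3(BJ)/def2-SVP in the gas phase. Then I turn to the next functional, which brings a barrier that comes to 7.8 kcal/mol above the separated molecules, in electronic energy at ωB97X-D/6-311+G(d,p)//B3LYP-D3(BJ)/def2-SVP in the gas phase. My final single point yields a barrier that comes to 8.5 kcal/mol above the separated molecules, in electronic energy at ωB97M-V/def2-TZVP//B3LYP-D3(BJ)/def2-SVP in the gas phase.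

Next comes the whole step, in the same order. I begin again with the geometry's own level, which has a -74.1 kcal/mol reaction energy between the separate, relaxed molecules of the two sides, in electronic energy at B3LYP-D3(BJ)/def2-SVP in the gas phase. The first single point yields a -72.6 kcal/mol reaction energy between the separate, relaxed molecules of the two sides, in electronic energy at M06-2X/6-311+G(d,p)//B3LYP-D3(BJ)/def2-SVP in the gas phase. The second comes out with a -70.6 kcal/mol reaction energy between the separate, relaxed molecules of the two sides, in electronic energy at M06-2X/def2-TZVP//B3LYP-D3(BJ)/def2-SVP in the gas phase. The third brings a -76.1 kcal/mol reaction energy between the separate, relaxed molecules of the two sides, in electronic energy at ωB97X-D/6-311+G(d,p)//B3LYP-D3(BJ)/def2-SVP in the gas phase. The fourth yields a -74.0 kcal/mol reaction energy between the separate, relaxed molecules of the two sides, in electronic energy at ωB97M-V/def2-TZVP//B3LYP-D3(BJ)/def2-SVP in the gas phase.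

That leaves the second question. I set each barrier against the geometry's own level, one pair at a time.

I take the first pair: from B3LYP-D3(BJ)/def2-SVP to M06-2X/6-311+G(d,p)//B3LYP-D3(BJ)/def2-SVP the barrier, counted from the separated molecules, rises by 2.9 kcal/mol; both barriers are in electronic energy in the gas phase.

On to the second pair: from B3LYP-D3(BJ)/def2-SVP to M06-2X/def2-TZVP//B3LYP-D3(BJ)/def2-SVP the barrier, counted from the separated molecules, rises by 4.3 kcal/mol; both barriers are in electronic energy in the gas phase.

Now the third pair: from B3LYP-D3(BJ)/def2-SVP to ωB97X-D/6-311+G(d,p)//B3LYP-D3(BJ)/def2-SVP the barrier, counted from the separated molecules, rises by 3.7 kcal/mol; both barriers are in electronic energy in the gas phase.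

I close with the fourth pair: from B3LYP-D3(BJ)/def2-SVP to ωB97M-V/def2-TZVP//B3LYP-D3(BJ)/def2-SVP the barrier, counted from the separated molecules, rises by 4.4 kcal/mol; both barriers are in electronic energy in the gas phase.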